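Look first at what sits on the reacting atoms. The reactant `C1=CC[C@H](c2ncco2)C=C1` is a six-membered carbon ring, and its labelled form `c1coc([C@H:6]2C[CH:4]=[CH:1][CH:7]=[CH:3]2)n1` tells you who is who. C6 carries the hydrogen H6 and an oxazole ring. On one side C6 is joined to C3, on the other to a methylene group. From C3 a chain runs through C7 and C1 to C4, with double bonds drawn at C3-C7 and at C1-C4. C4 is joined to the same methylene group, and that closes the ring.

What must happen to reach the product `[CH:7]1=[CH:1][CH2:4]C[C:6](c2ncco2)=[CH:3]1`? H6-C6 breaks and H6-C4 forms. C6-C3 rises to a double bond, and so does C7-C1. C3-C7 drops to a single bond, and C1-C4 does likewise. The hydrogen ends up at the other end of the diene, and C6 becomes part of a double bond next to the oxazole ring.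

What would you expect from the drawing alone? A forecaster who saw only the structures pictured a single pericyclic event, and it expected a path in one stage with no intermediate. The forecaster reasoned that the two bonds to H6 are exchanged within one cyclic arrangement, so that they should change together. It expected the hydrogen to stand about midway between its two carbons at the top, so the transition state should be central. For the barrier, the forecaster argued that the oxazole ring should make the bond at C6 easier to break. It also thought that the ring keeps H6 and C4 apart, so that the climb should still cost a good deal.

Now walk the path. Two conventions come before any number. For the energies, barriers are counted from the minimum at the reactant end of the path; unless something else is named they are given in electronic energy, in the gas phase, at B3LYP-D3(BJ)/def2-SVP. For the bonding, the charges are IAO charges and the bond orders are of Wiberg's kind, in the IAO basis.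

Where does H6 stand at the start of the stretch? 2% into the stretch of the path in which the bonds change, the electronic energy at B3LYP-D3(BJ)/def2-SVP in the gas phase stands at 15.1 kcal/mol above the minimum at the reactant end of the path; H6-C4 is 2.11 Å long (bond order 0.04), H6-C6 is 1.13 Å long (0.84).

Keep your eye on the same two distances and go on to the top. How high is it? At the saddle point you find a barrier of 37.7 kcal/mol in electronic energy above the minimum at the reactant end of the path at B3LYP-D3(BJ)/def2-SVP in the gas phase. A single-point energy on the same geometry yields a barrier of 41.2 kcal/mol in electronic energy above the minimum at the reactant end of the path at ωB97M-V/def2-TZVP//B3LYP-D3(BJ)/def2-SVP in the gas phase. Set against the path's own value, the blind forecast of 34.0 kcal/mol for the barrier in electronic energy above the minimum at the reactant end of the path at B3LYP-D3(BJ)/def2-SVP in the gas phase lies 3.7 kcal/mol under the calculated value.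

And where on the stretch is that top? The transition state comes at 50% of the stretch of the path in which the bonds change. The blind forecast that the transition state would be central holds: judged by how far the bond changes have come, the transition state is central.

What about the sequence of the two bonds to H6? For the bond at C6, H6-C6 reaches half of its change at 49% of the stretch of the path in which the bonds change. For the bond at C4, H6-C4 reaches half of its change at 54% of that stretch. On the sequence itself, the blind forecast that the two bonds would change together along the path is left without a verdict here.

How many stages does the whole path have? The forecast that the path would run in one stage holds: the path has a single stage.

Look once more at H6, now at the product end of the stretch. 94% into the stretch of the path in which the bonds change, the electronic energy at B3LYP-D3(BJ)/def2-SVP in the gas phase stands at 13.0 kcal/mol above the minimum at the reactant end of the path; H6-C4 is 1.14 Å long (bond order 0.85), H6-C6 is 2.01 Å long (0.05).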